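Which bonds have to be made and broken in this step, `CCOC(=O)[C:2]1([O:1][C:6](SC)=[S:5])CC[CH2:9]1>>CCOC(=O)[C:2]1=[CH:9]CC1.CS[C:6](=[O:1])[SH:5]`?

As drawn, from left to right, this step is a Chugaev elimination.

Let us take the bonds in turn. H9-S5 forms, while H9-C9 and C2-O1 break: H9 passes from C9 to S5. Around these changes, C9-C2 rises to a double bond, O1-C6 rises to a double bond, and C6-S5 drops to a single bond.

Now the molecules. The reactant is built on a four-membered carbon ring. C2, one ring carbon, bears an ethyl ester group and O1. It has two methylene neighbours in the ring, and the drawing takes H9 from one of them, C9, which carries one further hydrogen. O1 links C2 to C6, and C6 carries S5 as a thiocarbonyl sulfur and a methylthio group.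

Two molecules stand on the product side. One is a cyclobutene with C2 and C9 as its alkene carbons; the ethyl ester group stands on C2, and C9 bears one hydrogen. The other is a small dithiocarbonate: C6 carries O1 as a carbonyl oxygen, S5 as a thiol sulfur with the former H9 on it, and a methylthio group.

One set of geometries, optimised at B3LYP-D3(BJ)/def2-SVP, serves both levels; the comparison is of electronic energies in the gas phase; reaction energies are differences between the separate, relaxed molecules of the two sides.

The reaction energy of this step is 19.3 kcal/mol at M06-2X/def2-TZVP, 18.6 kcal/mol at ωB97M-V/def2-TZVP; the shift is -0.7 kcal/mol.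

Within the class, over 224 counted steps, the median shift is -0.8 kcal/mol, with eight of ten between -1.3 kcal/mol and -0.3 kcal/mol; among those counted, this step lies inside that span.

On a further step of the class, take 0.8 kcal/mol off its reaction energy at M06-2X/def2-TZVP to estimate the one at ωB97M-V/def2-TZVP, give or take 0.5 kcal/mol, that span's farthest reach from its median; that margin is on the change of level alone; 0.5 kcal/mol of margin on a median of 0.8 kcal/mol is more than half: what carries to a further step is the direction of the shift more than its size.

Applied to this step, the rule turns 19.3 kcal/mol into 18.5 kcal/mol (less 0.8 kcal/mol); the value computed at ωB97M-V/def2-TZVP is 18.6 kcal/mol, 0.1 kcal/mol away, inside the margin; if the 0.8 kcal/mol is left out, the gap comes to 0.7 kcal/mol.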